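The forecaster had before it only the drawn structures, the list of bonds that change, and the level and medium at which the answer was wanted; no energy, no length and no bond order from the calculation was available to it. The reaction is `[H]/N=[CH:2]\[C:4](C[CH:9]=[C:1](O)[OH:5])=N/[H]>>[H]/N=[C:4]1/C[CH:9]1[C:1](O)=[O:5].N=[CH2:2]`. The reactant `[H]/N=[CH:2]\[C:4](C[CH:9]=[C:1](O)[OH:5])=N/[H]` carries two imine groups on neighbouring carbons, C2 and C4, and a methylene group joins C4 to C9, whose double bond to C1 bears two hydroxyl groups. On the product side stand two molecules, `[H]/N=[C:4]1/C[CH:9]1[C:1](=[O:5])O` and `[CH2:2]=N`. Between the two pictures C2-H5 forms and C4-C9 forms, while O5-H5 breaks and C4-C2 breaks. As drawn, C1-O5 rises to a double bond and C1-C9 drops to a single bond. The new bond C4-C9 makes a three-membered ring, and the six reacting atoms form a ring at the transition state.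

The forecaster reasoned that the reactant should draw stability from delocalisation over its two imine groups. It reasoned that giving this up, breaking a carbon-carbon bond and building a small ring would place the products above the reactant. The forecaster concluded that the transition state should therefore be late, with the ring expected to be largely made and the small imine expected to be largely detached. The forecaster judged the hydrogen transfer through a six-membered arrangement to be geometrically comfortable, but it thought that making the three-membered ring at C4 while C2 departs would force an awkward arrangement. The forecaster expected this to weigh on the barrier. The forecaster also expected C4-C2 to be stretched beyond an ordinary single bond, and it expected O5-H5 to be substantially broken.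

The geometry of the saddle point comes next. The calculation gives 1.24 Å for C2-H5 and 2.33 Å for C4-C9 and 1.40 Å for O5-H5 and 2.17 Å for C4-C2 at the transition state. For what these distances amount to in bonding terms, a convention is needed: charges are IAO charges and bond orders are Wiberg bond orders in the IAO basis, at B3LYP-D3(BJ)/def2-SVP on the data set's geometries. By that measure, the bond order of O5-H5 at the transition state, 0.27, and that of C4-C2, 0.29, are about the same. For the two forming bonds, the bond order of C4-C9 at the transition state, 0.13, is smaller than that of C2-H5, 0.59. Expressed as shares of each bond's change, C4-C2 has made 71% of its change in bond order at the transition state, and O5-H5 has made 67% of its change in bond order. On the forming side, C2-H5 has made 62% of its change in bond order, and C4-C9 has made 13% of its change in bond order. The small ring is thus less fully made at the transition state than the forecaster expected. The ring bond is the one that stands apart: at the transition state, C4-C9 is less advanced than C4-C2. Over the whole set, on average the four forming and breaking bonds stand at 53% of their change in bond order at the transition state. The calculation also gives a synchronicity of 0.75 at the transition state. The two atoms that are to be joined in the ring carry a charge of -0.36 e on C9 at the transition state and a charge of 0.30 e on C4.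

The energies require a statement of what they are: what follows is electronic energy at B3LYP-D3/TZVP in the gas phase wherever nothing else is named, with each barrier counted from the reactant as the data set optimised it on its own. The energies are the RGD1 data set's own, at B3LYP-D3/TZVP; the set assigned the saddle point to this reaction with a trained classifier and reports no path followed from it at a DFT level; bond orders and charges are ours, at B3LYP-D3(BJ)/def2-SVP on the data set's geometries. What is shown, then, is a saddle point with its assignment as just described. For the forward direction the calculation gives a barrier of 73.5 kcal/mol in electronic energy at B3LYP-D3/TZVP in the gas phase (above the reactant as the data set optimised it on its own). Between the two sides it gives a reaction energy of 25.7 kcal/mol in electronic energy at B3LYP-D3/TZVP in the gas phase (between the molecules of the two sides, each as the data set optimised it on its own). For the way back it gives a 47.8 kcal/mol reverse barrier in electronic energy at B3LYP-D3/TZVP in the gas phase (above the separate products, each as the data set optimised it on its own).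

The verdicts can now be taken item by item. On the height: the blind forecast of 52.0 kcal/mol for the barrier in electronic energy at B3LYP-D3/TZVP in the gas phase (above the reactant as the data set optimised it on its own) came out 21.5 kcal/mol too low. On the character of the saddle point: the blind forecast that the transition state would be late does not hold: the saddle point is central. On the bond from oxygen to the migrating hydrogen: the blind forecast of 1.30 Å for O5-H5 at the transition state came out 0.10 Å too short, which counts as a hit. On the bond between the two imine carbons: the forecast of 2.20 Å for C4-C2 came out 0.03 Å too long, which counts as a hit.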